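Notes on this one, reading the groups off `COC(=O)[N-:4][N+:3](C)=[CH2:2].CC[C:6]#[C:7]C>>CC[C:6]1=[C:7](C)[CH2:2][N:3](C)[N:4]1C(=O)OC`. C2 is a bare methylene end, carrying two hydrogens and double-bonded to N3. N3 carries a methyl group and a positive formal charge. N4, next to it, carries a negative formal charge and a methoxycarbonyl group. Apart from those groups, this molecule is the three-atom chain C2, N3, N4. The other molecule is a neutral open chain of five carbons with a triple bond between C6 and C7. C6 bears an ethyl group and C7 a methyl group, and neither of them bears a hydrogen. The two ends of the three-atom chain join the two ends of the triple bond: C2-C7 forms and N4-C6 forms, in the same step. C2-N3 drops to a single bond and C7-C6 drops to a double bond; no bond breaks. The product is neutral, with a new ring of five atoms. In it C2 is a methylene bound to N3 and C7, N3 and N4 carry no formal charge, and C6 and C7 share the ring's double bond.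

The numbers of 30 reactions of our own computing, each, as drawn, a 1,3-dipolar cycloaddition of an azomethine imine to an alkyne, stand together on a card (a summary in numbers, counted over reactions of one class) of this reaction's class; without exception they pair an azomethine imine with ethyne or a disubstituted alkyne. The level is ωB97M-V/def2-TZVP//B3LYP-D3(BJ)/def2-SVP in the gas phase, the energies are electronic, and a barrier counts from the separated molecules. On the card the middle eight tenths of the barriers run from 8.5 kcal/mol to 13.8 kcal/mol, around a median of 11.4 kcal/mol. On its own members, one left out at a time, the card's estimate errs by 1.9 kcal/mol on the mean and stays within two kcal/mol for 53% of them. For this reaction the estimate, the median of the other members, is 11.5 kcal/mol. 8.8 kcal/mol is the barrier from this reaction's own calculation. Held against the range that eight in ten of the card's barriers fill, this barrier lies inside it. The estimate is 2.7 kcal/mol too high; this miss is larger than the card's mean error, 1.9 kcal/mol. At the saddle point, in eight of ten of the card's reactions C2-C7 measures between 2.11 Å and 2.28 Å; the card's estimate is 2.17 Å, the calculated length 2.20 Å; in eight of ten of the card's reactions N4-C6 measures between 2.30 Å and 2.55 Å; the card's estimate is 2.40 Å, the calculated length 2.37 Å.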